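In `CS[C@H]1C[C@H:6]2[N:2]=[N:3][C@:8]1(C)[N:1]=[N:9]2>>CS[C@H]1C[CH:6]=[N:2][N:3]=[C:8]1C.[N:9]#[N:1]`, two bonds have to break, C8-N1 and N9-C6. Four others change their order as drawn: C8-N3 rises to a double bond, C6-N2 rises to a double bond, N2-N3 drops to a single bond, and N1-N9 rises to a triple bond. The structure of `CS[C@H]1C[C@H:6]2[N:2]=[N:3][C@:8]1(C)[N:1]=[N:9]2` shows what is at stake. C6 and C8 are bridgeheads, with N2 and N3 in one bridge, N1 and N9 in a second, and two carbons in the third. C8 carries a methyl group, and its neighbour in the carbon bridge carries a methylthio group. Once N1 and N9 have left as `N#N`, a six-membered ring remains in `CS[C@H]1CC=NN=C1C`.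

As drawn, from left to right, this step is a retro-Diels-Alder loss of dinitrogen from the bicyclic adduct of an azine and an alkene.

What has to be known before anything is said about this step? The saddle point and the minima on both sides were optimised at B3LYP-D3(BJ)/def2-SVP, and each other level is a single point on those geometries. So two questions stay open: how high is the barrier, and how far does that number depend on the level at which it is read?

Unless something else is named, an energy here is an electronic energy at B3LYP-D3(BJ)/def2-SVP in the gas phase, and a barrier is counted from the reactant at its lowest located minimum. On the geometries as found, the step faces an 8.5 kcal/mol barrier in electronic energy above the reactant at its lowest located minimum at B3LYP-D3(BJ)/def2-SVP in the gas phase. A sceptic asks next for a second basis set: what does B3LYP-D3(BJ)/def2-TZVP say? On those same geometries, the step faces a 7.3 kcal/mol barrier in electronic energy above the reactant at its lowest located minimum at B3LYP-D3(BJ)/def2-TZVP//B3LYP-D3(BJ)/def2-SVP in the gas phase. And what of M06-2X/def2-TZVP, a second functional? Here the step faces a 10.2 kcal/mol barrier in electronic energy above the reactant at its lowest located minimum at M06-2X/def2-TZVP//B3LYP-D3(BJ)/def2-SVP in the gas phase.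

The barrier is one end of the question; what separates the two sides of the reaction? The calculation gives a reaction energy in electronic energy between the separate, relaxed molecules of the two sides at B3LYP-D3(BJ)/def2-SVP in the gas phase that comes to -34.0 kcal/mol. Next comes a reaction energy in electronic energy between the separate, relaxed molecules of the two sides at B3LYP-D3(BJ)/def2-TZVP//B3LYP-D3(BJ)/def2-SVP in the gas phase that comes to -39.4 kcal/mol. The remaining one yields a reaction energy in electronic energy between the separate, relaxed molecules of the two sides at M06-2X/def2-TZVP//B3LYP-D3(BJ)/def2-SVP in the gas phase that comes to -39.2 kcal/mol.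

Back to the barrier: how large, exactly, is each difference from the level of the geometry? Set against B3LYP-D3(BJ)/def2-SVP, B3LYP-D3(BJ)/def2-TZVP//B3LYP-D3(BJ)/def2-SVP lowers the barrier, counted from the reactant at its lowest located minimum, by 1.2 kcal/mol, both in electronic energy in the gas phase. And for the remaining single point? Set against B3LYP-D3(BJ)/def2-SVP, M06-2X/def2-TZVP//B3LYP-D3(BJ)/def2-SVP raises the barrier, counted from the reactant at its lowest located minimum, by 1.8 kcal/mol, both in electronic energy in the gas phase.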